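The first reaction is `N/[N:9]=[C:14](/N)[CH2:12][CH:6]=O>>N[N:9]1[C@@:14](N)([CH:6]=O)[CH2:12]1`, and the second reaction is `ON(C[CH:13]([OH:3])[CH3:8])[C:11](O)=[O:2]>>ON(C[CH:13]=[CH2:8])[C:11](O)([OH:2])[OH:3]`. Which has the higher barrier, the shift of a formyl group that closes a three-membered nitrogen ring, or the move of a hydroxyl group and a hydrogen that turns a secondary alcohol into an alkene, and how does the gap between them compare in electronic energy and in free energy?

I start with the first reaction. Its starting material is an open chain of three carbons with an aldehyde at one end. The formyl carbon C6 is joined to the methylene carbon C12, and C12 is joined to C14. C14 carries an amino group and a double bond to N9, and N9 carries an amino group of its own. In the product N9, C12 and C14 make up a three-membered ring, an aziridine. N9 keeps its amino group, C14 now has an amino group and the formyl group on it, and C12 is a ring methylene. Two bonds form, C14-C6 and C12-N9, and one breaks, C12-C6. C14-N9 drops to a single bond. At the transition state the reacting atoms form a ring of four atoms: C14, C6, C12 and N9. Read as a move of groups, the formyl group has walked from C12 over to C14, and N9 has taken the place it left on C12. The formyl group comes through unchanged, with its oxygen and its hydrogen in place. The hydrogens stay put as well: they sit on the two amino groups, on C12 and on C6. What is new at the end is the ring, and a carbon, C14, whose four neighbours are all heavy atoms.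

The second reaction starts from a carbamic acid with a three-carbon chain on its nitrogen. C8 is a methyl carbon, and H8 is one of its three hydrogens. C13, next to it, carries a hydroxyl group with the oxygen O3, and a methylene group links C13 to the nitrogen. That nitrogen has a hydroxyl group of its own and is also joined to C11, which has a double bond to O2 and a further hydroxyl group. The hydrogens of this molecule sit on C8, on C13, on the methylene group and on the three hydroxyl groups. Two bonds form, C11-O3 and O2-H8, and two break, C8-H8 and C13-O3. C11-O2 drops to a single bond, and C13-C8 rises to a double bond. At the transition state the reacting atoms form a ring of six atoms: C8, H8, O2, C11, O3 and C13. In the product the chain on nitrogen has become an allyl group, with its double bond between C13 and C8. C11 now carries three hydroxyl groups, one built on O2 and H8, one on O3, and the one it had from the start.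

Side by side, the two starting materials are both open chains with a carbonyl group and a nitrogen in them. Both reactions carry a group from one carbon to another: a formyl group in one, a hydroxyl oxygen in the other. They part in what becomes of the carbonyl group, which survives in the first reaction and is gone in the second. They part again at the end of the arrow, with a new ring in the first product and an open chain with a new carbon-carbon double bond in the second.

With both drawings in front of me, in the second reaction a hydrogen is among the atoms whose bonds form or break, in the first reaction none is; both start from one molecule and end as one; the two are paired because their electronic barriers lie within 5.0 kcal/mol, their heavy atoms within three, they share no molecule and are not of one class.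

Nitrogen bears a further heteroatom in both drawings: an amino group in one, a hydroxyl group in the other.

The level is ωB97M-V/def2-TZVP on geometries from B3LYP-D3(BJ)/def2-SVP in the gas phase throughout; each barrier is counted from the minimum at the reactant end of the path. A frequency calculation at B3LYP-D3(BJ)/def2-SVP gives the zero-point and thermal terms; the temperature is 298.15 K.

From electronic energy to free energy, the first reaction's barrier in kcal/mol reads 84.3 (electronic energy), 82.1 (zero-point energy added), 81.4 (enthalpy), 83.7 (free energy, harmonic, 1 atm), 83.2 (free energy, low modes after Grimme, 1 M).

For the second reaction, in kcal/mol: 80.3 in electronic energy, 76.1 with zero-point energy, 75.3 as an enthalpy, 77.7 as a free energy (harmonic, 1 atm), 77.4 as a free energy (low modes after Grimme, 1 M).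

A move of the standard state from 1 atm to 1 M changes neither free-energy barrier: one species goes in and one saddle point comes out in each reaction. Apart from the standard state, the last step moves the first reaction's barrier by about -0.5 and the second's by about -0.4 kcal/mol: the low modes' treatment after Grimme.

The first reaction's barrier is the higher in both: by 4.0 kcal/mol in electronic energy and by 5.8 kcal/mol in free energy (low modes after Grimme, 1 M), a gap wider by 1.8 kcal/mol. Zero-point energy changes the first reaction's barrier less the second's by +2.0, the step to enthalpy by +0.1, the step to free energy by -0.1 and the last step by -0.2 kcal/mol; a plus raises the first reaction's barrier against the second's. Of the four steps zero-point energy moves the gap most; among pairs of this kind (a hydrogen at the changing bonds in one reaction alone; both from one molecule to one) chosen as this one is, computed alike, in which one step leads at all, it is that step in 74 of every 100. Adding zero-point energy moves the second reaction's barrier by -4.2 and the first reaction's by -2.2 kcal/mol: the second reaction's step is the lower.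

The bond C8-H8 breaks at the methyl group that ends the chain of the second reaction as drawn, next to the carbon C13 that carries the oxygen O3.

Before anything changes the first reaction has seven bonds to hydrogen as drawn, the second nine. Above 2,500 cm-1 the first reaction has seven modes in the reactant and seven at the saddle point, the second nine and eight; in both the first count equals the number of bonds to hydrogen atoms; the second reaction has one such mode fewer at its saddle point and one bond to hydrogen that breaks, C8-H8; the first reaction has none fewer and none that breaks. The modes above 2,500 cm-1 move the first reaction's barrier by +0.2 and the second's by -3.9 kcal/mol: the second reaction's part is the lower; all other modes together move the first's by -2.4 and the second's by -0.3 kcal/mol. In this pair, as in 79 of 100 of its kind, the lower zero-point step is that of the reaction with a hydrogen among the atoms whose bonds form or break; here every pair of the kind is counted, whichever step leads, and only the two zero-point steps are compared. Stretches of bonds to hydrogen make up the modes above 2,500 cm-1; the second reaction's saddle point has one such stretch fewer than the reactant, that of the bond to hydrogen that breaks, and that stretch's zero-point energy comes off the barrier; of the gap of 4.1 kcal/mol that the modes above 2,500 cm-1 put between the two zero-point steps, all other modes together close 2.1 kcal/mol again.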